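`N#Cc1ccc([CH:7]=[CH2:6])cc1.FC(F)(F)[C:1](=[O:2])[O:8][OH:5]>>N#Cc1ccc([C@H:7]2[CH2:6][O:5]2)cc1.FC(F)(F)[C:1]([OH:2])=[O:8]`

`CC(C)(C)OC(=O)[CH:7]=[CH2:6].FC(F)(F)[C:1](=[O:2])[O:8][OH:5]>>CC(C)(C)OC(=O)[C@@H:7]1[CH2:6][O:5]1.FC(F)(F)[C:1]([OH:2])=[O:8]`

The two reactions shown share their class: either one, taken from left to right as drawn, is an epoxidation of an alkene by a peracid (the Prilezhaev reaction).

The one change between the two drawings is the group on C7: a 4-cyanophenyl ring in the 4-cyanophenyl member, a tert-butoxycarbonyl group in the tert-butoxycarbonyl member. On the left-hand side of each reaction stand an alkene and the peracid, the same peracid in both members. The alkene has its double bond between C6 and C7, with C6 as the bare methylene end. In the peracid, C1 carries O2 as its carbonyl oxygen and is singly bonded to O8, and the chain runs on through O5 to H5. On the right-hand side stand an epoxide and a carboxylic acid, the same acid in both members. The epoxide is a three-membered ring of two carbons and one oxygen. Three bonds are new: C6-O5 and C7-O5 close that ring, and H5-O2 forms on the acid. Two are gone: O5-H5 breaks and O5-O8 breaks. C6-C7 drops to a single bond, O8-C1 rises to a double bond and C1-O2 drops to a single bond. The changed group sits directly on C7, an atom whose bonds change: on an alkene carbon on the left-hand side, on an epoxide ring carbon on the right-hand side. In the 4-cyanophenyl member, C7 is bonded to a carbon of the benzene ring, and the cyano group stands across that ring from it. In the tert-butoxycarbonyl member, C7 is bonded to the ester's carbonyl carbon, and the tert-butyl group lies beyond the ester oxygen.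

Reaction energies are ranked with their signs, the more negative being the lower, and not ranked at 1.0 kcal/mol or less apart; both reaction energies are defined alike: the difference between the separate, relaxed molecules of the two sides, with the left-hand side subtracted; structures are not part of the comparison: reactants and products are those of B3LYP-D3(BJ)/def2-SVP, and so are the harmonic frequencies; the reaction energies compared come from the single level B3LYP-D3(BJ)/def2-SVP, for the gas phase; a molecule's zero-point-corrected energy takes in, beside the electronic energy, the energy that its harmonic vibrations keep at absolute zero.

Taken in electronic energy, the reaction energy is -49.4 kcal/mol in the 4-cyanophenyl member's case and -47.7 kcal/mol in the tert-butoxycarbonyl member's; the difference comes to 1.7 kcal/mol, and the lower value belongs to the 4-cyanophenyl member.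

The 4-cyanophenyl member's reaction energy in the zero-point-corrected energy amounts to -48.0 kcal/mol, the tert-butoxycarbonyl member's to -46.2 kcal/mol: a difference of 1.8 kcal/mol, and the 4-cyanophenyl member lies lower.

The difference, the tert-butoxycarbonyl member's reaction energy less the 4-cyanophenyl member's, is itself a reaction energy: that of a formal exchange, the tert-butoxycarbonyl member's reaction run forwards and the 4-cyanophenyl member's run backwards.

The shifts from electronic energy to the zero-point-corrected energy are +1.4 kcal/mol (the 4-cyanophenyl member) and +1.5 kcal/mol (the tert-butoxycarbonyl member); that takes the difference from +1.7 kcal/mol to +1.8 kcal/mol: a change of 0.1 kcal/mol.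

For 570 pairs from 412 reactions of the class, signs aside, the median is 1.5 kcal/mol for a reaction energy's shift and 0.1 kcal/mol for a difference's change, and 0.2 kcal/mol bounds the change in eight pairs out of ten; 314 pairs can be ranked in electronic energy, and in the zero-point-corrected energy the ranking is unchanged in 288, reversed in none and lost, as too close, in 26; that count includes this pair.

Looking ahead to the next pair of this class, take the difference in the zero-point-corrected energy to be its value in electronic energy: within 0.2 kcal/mol of that value eight times out of ten; in 288 of the 314 ranked pairs the lower member stays the same; for a single reaction energy the median shift is 1.5 kcal/mol, two times the difference's 0.1 kcal/mol or more; whether the harmonic treatment is right in itself, these counts do not say.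

In this pair the difference changes by 0.1 kcal/mol, within the rule's 0.2 kcal/mol; in electronic energy as in the zero-point-corrected energy, the lower reaction energy belongs to the 4-cyanophenyl member.

How often such an estimate holds was counted on some computed cases of the class; for further cases it may hold less often.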